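Two bonds have to be made in `[CH2:5]=[S+:9][O-:6].CC(C)(C)C(=O)[CH:8]=[CH2:3]>>CC(C)(C)C(=O)[C@@H:8]1[O:6][S:9][CH2:5][CH2:3]1`: C5-C3 and O6-C8. Nothing on the drawing has to break outright. C5-S9 drops to a single bond, and C3-C8 drops to a single bond. S9-O6 is drawn as a single bond on both sides of the arrow.

Take the three-atom partner, `[CH2:5]=[S+:9][O-:6]`, as a synthetic chemist reads it: a methylene end C5 double-bonded to sulfur S9, which carries a formal plus charge, and O6 on the sulfur with a formal minus charge. The other partner, `CC(C)(C)C(=O)[CH:8]=[CH2:3]`, is an alkene joined to a ketone. C3 is its methylene end, C8 is the alkene carbon that carries the carbonyl group, and a tert-butyl group completes the ketone. The carbonyl group and the tert-butyl group are drawn the same on both sides of the arrow, so the changes on the drawing stand at the five labelled atoms.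

The pairing of the ends can be read off the product, `CC(C)(C)C(=O)[C@@H:8]1[O:6][S:9][CH2:5][CH2:3]1`. Methylene carbon C5 is joined to methylene carbon C3, and O6 is joined to C8, the carbon with the carbonyl group. Follow the ring round: C8, O6, S9, C5, C3 and back to C8. That is a five-membered ring with one oxygen, one sulfur and three carbons. S9 ends up with two single bonds and no formal charge, and O6 has no formal charge either. C8 is a stereocentre in the product as drawn.

The reaction is written as one step, through one saddle point. At the saddle point the reacting atoms form a ring of five atoms, and the shape is exo, with the ketone's carbonyl group s-cis to the reacting C3-C8 double bond.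

Energies are electronic, at B3LYP-D3(BJ)/def2-SVP; the barrier is counted from the complex of the two partners; each number in a solvent rests on single points at the gas-phase geometries and is set against the gas phase; 0.5 kcal/mol or less counts as about the same. The calculation gives this step a barrier of 12.8 kcal/mol in the gas phase. With the conductor-like model, acetonitrile lowers the barrier by 0.7 kcal/mol; toluene lowers it by 0.4 kcal/mol: the second counts as about the same as in the gas phase. In the product the carbonyl group hangs on the ring at C8. With SMD, acetonitrile lowers the barrier by 1.9 kcal/mol; toluene lowers it by 1.5 kcal/mol. C3 and C5 are the two methylene carbons of the product ring. For acetonitrile SMD leaves the barrier 1.2 kcal/mol below the conductor-like model's, the larger of the two gaps between the models. C8 keeps its hydrogen from start to end. By charge is meant the IAO charge. The labelled atoms are C5, S9 and O6 of the three-atom partner and C3 and C8 of the alkene: C5-C3 and O6-C8 form, C5-S9 and C3-C8 drop to single bonds, and S9-O6 joins the sulfur to its oxygen, drawn single on both sides. At the transition state the labelled atoms bear 0.40 e less charge, signs aside, than at the reactant end of the path. Of every 100 steps computed alike whose labelled atoms bear over 0.10 e less charge, signs aside, at the transition state, acetonitrile in the conductor-like model lowers the barrier in 30, leaves it about the same in 35 and raises it in 35: this step is one of the 30 with the lower barrier; in SMD acetonitrile lowers this step's barrier. B3LYP-D3(BJ)/def2-SVP puts this step's gas-phase barrier too low: on the same geometries ωB97M-V/def2-TZVP gives 20.9 kcal/mol.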